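`C[O:1][C:7](=O)N[N:4]=[C:3](N)N`

Student: I have a barrier for this rearrangement from one calculation; how does the number move when the level changes?

Tutor: Begin with the bonds. C7-N4 forms and C3-O1 forms, while C7-O1 breaks. Read this off the labelled reaction `C[O:1][C:7](=O)N[N:4]=[C:3](N)N>>C[O:1][C:3](N)(N)[N:4]1N[C:7]1=O`. In the reactant `C[O:1][C:7](=O)N[N:4]=[C:3](N)N` the methoxy oxygen O1 is attached to the carbonyl carbon C7, and N4 is doubly bonded to C3, the carbon that carries two amino groups. In the product `C[O:1][C:3](N)(N)[N:4]1N[C:7]1=O` the methoxy group has moved over to C3. N4 is now joined to C7, so a three-membered ring appears, made of N4, its neighbouring nitrogen and C7. C3-N4 drops to a single bond. At the saddle point the reacting atoms O1, C7, N4 and C3 form a ring of four atoms.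

What does such a trade of bonds cost, and where does the product lie against the reactant? To speak of energies we need a convention: the level is B3LYP-D3(BJ)/def2-SVP in the gas phase and the energies are given in electronic energy, unless something else is named; a barrier is counted from the minimum at the reactant end of the path. The saddle point and the minima on both sides of it were optimised there, and every other level is a single point on those geometries. For the climb the calculation gives a barrier of 82.0 kcal/mol in electronic energy above the minimum at the reactant end of the path at B3LYP-D3(BJ)/def2-SVP in the gas phase. For the whole step it gives a reaction energy in electronic energy between the minima at the two ends of the path at B3LYP-D3(BJ)/def2-SVP in the gas phase that comes to 50.3 kcal/mol.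

Now go through the other levels, one name after another. What happens when the dispersion term is left out? The calculation then gives a barrier of 85.2 kcal/mol in electronic energy above the minimum at the reactant end of the path at B3LYP/def2-SVP//B3LYP-D3(BJ)/def2-SVP in the gas phase. Stated as a shift, at B3LYP-D3(BJ)/def2-SVP, in electronic energy, the D3(BJ) dispersion term lowers the barrier, counted from the minimum at the reactant end of the path, by 3.2 kcal/mol. The step itself comes out with a reaction energy in electronic energy between the minima at the two ends of the path at B3LYP/def2-SVP//B3LYP-D3(BJ)/def2-SVP in the gas phase that comes to 52.5 kcal/mol.

What does the next level give? The calculation finds a barrier of 86.0 kcal/mol in electronic energy above the minimum at the reactant end of the path at M06-2X/def2-TZVP//B3LYP-D3(BJ)/def2-SVP in the gas phase. As a shift, set against B3LYP-D3(BJ)/def2-SVP, M06-2X/def2-TZVP//B3LYP-D3(BJ)/def2-SVP raises the barrier, counted from the minimum at the reactant end of the path, by 3.9 kcal/mol, both in electronic energy in the gas phase. Beside it stands a reaction energy in electronic energy between the minima at the two ends of the path at M06-2X/def2-TZVP//B3LYP-D3(BJ)/def2-SVP in the gas phase that comes to 47.4 kcal/mol.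

One level remains. Here the calculation gives a barrier of 82.4 kcal/mol in electronic energy above the minimum at the reactant end of the path at ωB97M-V/def2-TZVP//B3LYP-D3(BJ)/def2-SVP in the gas phase, along with a reaction energy in electronic energy between the minima at the two ends of the path at ωB97M-V/def2-TZVP//B3LYP-D3(BJ)/def2-SVP in the gas phase that comes to 46.4 kcal/mol. As for the shift, set against B3LYP-D3(BJ)/def2-SVP, ωB97M-V/def2-TZVP//B3LYP-D3(BJ)/def2-SVP moves the barrier, counted from the minimum at the reactant end of the path, by 0.4 kcal/mol, which counts as about the same, both in electronic energy in the gas phase.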